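`Br[C:7]#[N+:9][O-:4].C/[CH:5]=[N:1]/c1ccc(F)cc1`

I need two new bonds, C7-N1 and O4-C5, and this is the step that makes them: `Br[C:7]#[N+:9][O-:4].C/[CH:5]=[N:1]/c1ccc(F)cc1>>C[C@@H:5]1[O:4][N:9]=[C:7](Br)[N:1]1c1ccc(F)cc1`. No bond is drawn as breaking. On the left, C7 carries the bromine and is joined to N9, and N9 carries O4. N9 bears the formal plus charge and O4 the formal minus charge. In the other partner, C5 carries the methyl group and N1 carries the fluorinated aryl ring. N1-C5 drops to a single bond. C7-N9 is drawn triple on the left and double on the right. The new ring has five atoms: C5, O4, N9, C7 and N1.

The step drawn here, read from left to right, is a 1,3-dipolar cycloaddition of a nitrile oxide to an imine.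

Two things are open. How high is the saddle point between these two ends? And how many different numbers can I honestly call its barrier?

I need a number now, so I fix my terms. The level is ωB97M-V/def2-TZVP//B3LYP-D3(BJ)/def2-SVP in the gas phase, the energies are given in electronic energy and a barrier is counted from the separated molecules, unless something else is named. The saddle point stands at a 7.1 kcal/mol barrier in electronic energy above the separated molecules at ωB97M-V/def2-TZVP//B3LYP-D3(BJ)/def2-SVP in the gas phase. I take that as my reference and walk through the other kinds of energy in turn.

Zero-point energy is the vibrational energy that a molecule keeps even in its lowest vibrational state. Including it, I have a 7.7 kcal/mol barrier in electronic energy with zero-point energy above the separated molecules at ωB97M-V/def2-TZVP//B3LYP-D3(BJ)/def2-SVP in the gas phase. Going from electronic energy to electronic energy with zero-point energy at B3LYP-D3(BJ)/def2-SVP in the gas phase moves the barrier, counted from the separated molecules, by 0.6 kcal/mol: the two values count as about the same.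

Enthalpy is my next stop. Here I write down a 7.0 kcal/mol barrier in enthalpy above the separated molecules at ωB97M-V/def2-TZVP//B3LYP-D3(BJ)/def2-SVP in the gas phase. Going from electronic energy to enthalpy at B3LYP-D3(BJ)/def2-SVP in the gas phase moves the barrier, counted from the separated molecules, by 0.1 kcal/mol: the two values count as about the same.

Now I turn to free energy. The saddle point stands at a 20.0 kcal/mol barrier in free energy (harmonic, 1 atm) above the separated molecules at ωB97M-V/def2-TZVP//B3LYP-D3(BJ)/def2-SVP in the gas phase. Going from electronic energy to free energy (harmonic, 1 atm) at B3LYP-D3(BJ)/def2-SVP in the gas phase raises the barrier, counted from the separated molecules, by 12.9 kcal/mol.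

Then I change the treatment of the low modes. The new treatment gives a 20.3 kcal/mol barrier in free energy (low modes after Grimme, 1 atm) above the separated molecules at ωB97M-V/def2-TZVP//B3LYP-D3(BJ)/def2-SVP in the gas phase. Going from electronic energy to free energy (low modes after Grimme, 1 atm) at B3LYP-D3(BJ)/def2-SVP in the gas phase raises the barrier, counted from the separated molecules, by 13.2 kcal/mol.

One setting remains, the standard state. I go back to the harmonic modes and note an 18.1 kcal/mol barrier in free energy (harmonic, 1 M) above the separated molecules at ωB97M-V/def2-TZVP//B3LYP-D3(BJ)/def2-SVP in the gas phase. Going from electronic energy to free energy (harmonic, 1 M) at B3LYP-D3(BJ)/def2-SVP in the gas phase raises the barrier, counted from the separated molecules, by 11.0 kcal/mol. With the other treatment of the low modes I note an 18.4 kcal/mol barrier in free energy (low modes after Grimme, 1 M) above the separated molecules at ωB97M-V/def2-TZVP//B3LYP-D3(BJ)/def2-SVP in the gas phase. Going from electronic energy to free energy (low modes after Grimme, 1 M) at B3LYP-D3(BJ)/def2-SVP in the gas phase raises the barrier, counted from the separated molecules, by 11.3 kcal/mol.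

That finishes the barriers of this one saddle point. Whenever I quote one, I name its kind of energy beside it. Now I ask where the step leads.

The step has a reaction energy of -43.8 kcal/mol in electronic energy between the minima at the two ends of the path at ωB97M-V/def2-TZVP//B3LYP-D3(BJ)/def2-SVP in the gas phase. The same path has a reaction energy of -35.4 kcal/mol in electronic energy between the minima at the two ends of the path at B3LYP-D3(BJ)/def2-SVP in the gas phase.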